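Two molecules stand at the start. The azide `CC[N:3]=[N+:1]=[N-:7]` carries an ethyl group on N3, at one end of its chain of three nitrogens; N1 sits in the middle, and N7 at the other end bears no group. The alkyne `CC(=O)c1ccc([C:4]#[CH:2])cc1` has a hydrogen on C2, and C4 carries a phenyl ring with an acetyl group in the para position. Each partner has one end that bears a group and one end that bears none, and there are two ways to lay the nitrogen chain across the triple bond. Either way two new bonds form and a ring of five atoms closes, with the three nitrogens and both alkyne carbons in it.

The path named substituted carbon at terminal nitrogen is drawn as `CC[N:3]=[N+:1]=[N-:7].CC(=O)c1ccc([C:4]#[CH:2])cc1>>CC[n:3]1[n:1][n:7][c:4](-c2ccc(C(C)=O)cc2)[cH:2]1`. Here N3-C2 forms, N7-C4 forms, and the product is `CC[n:3]1[cH:2][c:4](-c2ccc(C(C)=O)cc2)[n:7][n:1]1`, in which C2, the carbon with the hydrogen, lies between the ethyl-bearing N3 and the aryl-bearing C4. The path named substituted carbon at substituted nitrogen is drawn as `CC[N:3]=[N+:1]=[N-:7].CC(=O)c1ccc([C:4]#[CH:2])cc1>>CC[n:3]1[n:1][n:7][cH:2][c:4]1-c1ccc(C(C)=O)cc1`. Here N3-C4 forms, N7-C2 forms, and the product is `CC[n:3]1[n:1][n:7][cH:2][c:4]1-c1ccc(C(C)=O)cc1`, in which N3 and C4, with the ethyl group and the aryl ring, are bonded to each other.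

From the structures alone one would expect the para-acetyl phenyl group to polarise the alkyne, with C2 as its more electrophilic carbon. The forecaster mistook N7 for the nucleophilic end, which in an azide is the substituted nitrogen, here N3. From that mistaken premise, the forecaster expected that N7 meeting C2 would be the matched pairing, and that N3 meeting C2 would be a mismatch. With N7 on C2 the two groups would stand on adjacent ring positions, and the forecaster judged that this penalty would be mild for an ethyl group. The forecaster expected that the supposed electronic match would outweigh this penalty, that the path of substituted carbon at substituted nitrogen would have the lower barrier, and that the gap would be narrow.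

Unless something else is named, an energy here is an electronic energy at ωB97M-V/def2-TZVP on geometries from B3LYP-D3(BJ)/def2-SVP in the gas phase and a barrier is counted from the separated molecules. On the ordering of the two barriers, the blind forecast that the substituted carbon at substituted nitrogen path would have the lower barrier holds: the barrier in electronic energy above the separated molecules at ωB97M-V/def2-TZVP//B3LYP-D3(BJ)/def2-SVP in the gas phase on the substituted carbon at terminal nitrogen path, 19.6 kcal/mol, is higher than that on the substituted carbon at substituted nitrogen path, 18.0 kcal/mol. The size of the gap is the other matter: the blind forecast of 1.2 kcal/mol for the gap by which the substituted carbon at substituted nitrogen path would lie below the other, both barriers taken in electronic energy above the separated molecules at ωB97M-V/def2-TZVP//B3LYP-D3(BJ)/def2-SVP in the gas phase, came out 0.4 kcal/mol too small, which counts as a hit.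

By bond order is meant the Wiberg bond order in the IAO basis, by charge the IAO charge, at B3LYP-D3(BJ)/def2-SVP. At each saddle point the reacting atoms form a ring of five atoms, and the two bonds in the making are the place to look. N3-C2 at the transition state of the substituted carbon at terminal nitrogen path, 2.12 Å, is shorter than N7-C4, 2.30 Å. As for progress along these two bonds, N3-C2 and N7-C4 are about equally far along at the transition state of the substituted carbon at terminal nitrogen path. The rival saddle point pairs the atoms the other way. N7-C2 at the transition state of the substituted carbon at substituted nitrogen path, 2.12 Å, is shorter than N3-C4, 2.23 Å. Its progress reads in the same terms: at the transition state of the substituted carbon at substituted nitrogen path, N7-C2 and N3-C4 are about equally far along. Along the reaction coordinate, the transition state is early in both paths.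

The charges of the azide ends come next, and the two paths are about the same in the charge on N3 and the charge on N7, all at the transition state. The alkyne carbons show C2 with a charge of -0.19 e at the transition state of the substituted carbon at terminal nitrogen path and C4 with a charge of -0.06 e. The same pair of carbons appears on the rival path as C2 with a charge of -0.21 e at the transition state of the substituted carbon at substituted nitrogen path and C4 with a charge of -0.02 e.

Set side by side, the substituted carbon at substituted nitrogen path is favoured over the substituted carbon at terminal nitrogen path, of the paths computed. Put as a gap between the two saddle points, the barrier in electronic energy above the separated molecules at ωB97M-V/def2-TZVP//B3LYP-D3(BJ)/def2-SVP in the gas phase of the substituted carbon at substituted nitrogen path lies 1.6 kcal/mol below that of the substituted carbon at terminal nitrogen path. For the full reaction, the reaction energy in electronic energy between the separate, relaxed molecules of the two sides at ωB97M-V/def2-TZVP//B3LYP-D3(BJ)/def2-SVP in the gas phase on the substituted carbon at substituted nitrogen path, -74.4 kcal/mol, is higher than that on the substituted carbon at terminal nitrogen path, -76.7 kcal/mol. For comparison, the barrier in electronic energy above the separated molecules at B3LYP-D3(BJ)/def2-SVP in the gas phase on the substituted carbon at substituted nitrogen path, 12.4 kcal/mol, is lower than that on the substituted carbon at terminal nitrogen path, 14.2 kcal/mol.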